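Take the step as drawn, `N#[C:4][O:8]C[C:3](N)=[O:6]>>N#[C:4][O:6][C@:3]1(N)C[O:8]1`: O8 carries a cyano group through C4, and a methylene group links O8 to C3, the carbon of a primary amide, which bears an amino group and the double bond to O6. Two carbon-oxygen bonds form, a carbon-oxygen bond breaks and a carbon-oxygen double bond becomes a single bond: this step and the other members of its class, steps that start from one molecule, taken from two public data sets and computed anew, share this pattern of bonds. For the class it counts which bonds change and which of them share an atom, nothing else in the molecule; no member has more than 10 non-hydrogen atoms. What can you read off the drawing before anything else? Neither side carries a formal charge, and the reactant `N#[C:4][O:8]C[C:3](N)=[O:6]` holds no ring. Now ask where the cyano group ends up. You find it on O6: the O8-C4 bond breaks and the C4-O6 bond forms. What becomes of O8, then, now that it has lost C4? It closes onto C3: the new C3-O8 bond forms, and C3-O6 drops to a single bond. At the saddle point, C3, O8, C4 and O6 form a ring of four atoms. And what is new in the product `N#[C:4][O:6][C@:3]1(N)C[O:8]1`? You see a three-membered ring made of C3, the methylene carbon and O8. C3, drawn as a stereocentre, now bears the amino group, both of those ring neighbours and O6, and O6 bears the cyano group. Counted from the minimum at the reactant end of the path: electronic energies, gas phase, geometries from B3LYP-D3(BJ)/def2-SVP throughout. -0.4 kcal/mol: by so much this step's barrier moves from B3LYP/def2-SVP, 66.5 kcal/mol, to B3LYP-D3(BJ)/def2-SVP, 66.1 kcal/mol. The 72 steps of its class computed alike show -0.2 kcal/mol in the median for that change, eight of ten between -0.8 kcal/mol and +0.4 kcal/mol: this step lies inside that span. In the median the class hardly moves, by -0.2 kcal/mol: what matters is the allowance; the barrier at B3LYP-D3(BJ)/def2-SVP of a next step computed alike is estimated by its barrier at B3LYP/def2-SVP with the class's median added, give or take 0.6 kcal/mol: eight of ten or more of the counted steps lay inside. This step's own two misses: 0.4 kcal/mol with nothing added, 0.2 kcal/mol with the median added (66.3 kcal/mol against 66.1 kcal/mol); the second is within the allowance. This step is itself among the 72 steps counted.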